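What could the forecaster see, and what not? It saw the structures, the bonds that change, the level and the medium. It saw no energy, no length and no other result of the calculation.

The reaction as drawn is `C=C/C=C/[c:1]1o[cH:9][cH:7][cH:8]1.C=CC(=O)[CH:4]=[CH2:6]>>C=C/C=C/[C@@:1]12O[C@@H:9]([CH:7]=[CH:8]1)[CH2:6][C@H:4]2C(=O)C=C`. The step drawn here, read from left to right, is a Diels-Alder reaction. Partner A is `C=C/C=C/[c:1]1[cH:8][cH:7][cH:9]o1`, which bears C1, C7, C8 and C9, and partner B is `C=CC(=O)[CH:4]=[CH2:6]`, which bears C4 and C6. Two bonds form, C1-C4 and C9-C6. C1 and C9 are the two ring carbons next to the oxygen of the furan ring, and that oxygen bridges them in the product. C1 bears the dienyl chain, C4 bears the carbonyl group, and C6 is a methylene end. The drawing of the product has a double bond at C8-C7 and single bonds at C1-C8, C7-C9 and C4-C6.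

What was looked for before any calculation? The forecaster reasoned that the furan ring must give up its stabilization. It expected the adduct to gain only modestly in return. That cost should set the height of the barrier. The forecaster reasoned that the ketone should make partner B electron poor, with C6 as its most electrophilic carbon. It judged C9, the unsubstituted end of the furan ring, to be the most accessible nucleophilic site. The forecaster expected C9-C6 to be well advanced at the transition state. It expected C1-C4 to lag well behind, since that bond should join the carbon that becomes quaternary to the carbon bearing the ketone. One bond should still be long and the ring only partly distorted, so the forecaster judged the transition state to be early.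

How high is the barrier? The setting, unless another is named: electronic energy, M06-2X/def2-TZVP//B3LYP-D3(BJ)/def2-SVP, the gas phase, with a barrier measured from the separated molecules. With the saddle point and the minima on both sides kept as optimised at B3LYP-D3(BJ)/def2-SVP, the barrier in electronic energy above the separated molecules in the gas phase comes to 9.1 kcal/mol at B3LYP-D3(BJ)/def2-SVP, 12.4 kcal/mol at M06-2X/6-311+G(d,p), 8.4 kcal/mol at PBE0-D3(BJ)/def2-TZVP, 13.3 kcal/mol at ωB97X-D/6-311+G(d,p) and 14.3 kcal/mol at M06-2X/def2-TZVP. The blind forecast of 16.5 kcal/mol for the barrier in electronic energy above the separated molecules at M06-2X/def2-TZVP//B3LYP-D3(BJ)/def2-SVP in the gas phase lies 2.2 kcal/mol over the calculated value. Over the whole step, the calculation comes to a -6.0 kcal/mol reaction energy at M06-2X/def2-TZVP//B3LYP-D3(BJ)/def2-SVP in the gas phase, in electronic energy, between the separate, relaxed molecules of the two sides.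

What do the forming bonds measure at the saddle point? This structure carries a single imaginary frequency of 384i cm-1, and its reacting atoms form a ring of six atoms in an endo arrangement. The optimised geometry has C1-C4 at 2.73 Å at the transition state, and the path ends with C1-C4 at 1.62 Å at the product end of the path. The blind forecast of 2.55 Å for C1-C4 at the transition state is 0.18 Å shorter than the calculated value. The second forming bond stands with C9-C6 at 1.86 Å, and the path ends with C9-C6 at 1.56 Å at the product end of the path. The blind forecast of 2.15 Å for C9-C6 at the transition state is 0.29 Å longer than the calculated value.

What does it cost the two partners to reach this geometry? The electronic distortion energy of partner B at B3LYP-D3(BJ)/def2-SVP in the gas phase, 12.9 kcal/mol, is smaller than that of partner A, 16.4 kcal/mol. Against that stands an electronic interaction energy of -20.3 kcal/mol between the two distorted partners at the transition state at B3LYP-D3(BJ)/def2-SVP in the gas phase. Between the frontier orbitals, the gap from the HOMO of partner A to the LUMO of partner B at B3LYP-D3(BJ)/def2-SVP, 3.2 eV, is smaller than the gap from the HOMO of partner B to the LUMO of partner A at B3LYP-D3(BJ)/def2-SVP, 5.5 eV.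

How far has each bond come? Charges are IAO charges and bond orders are Wiberg bond orders in the IAO basis, at B3LYP-D3(BJ)/def2-SVP. The bond order of C9-C6 at the transition state, 0.58, is larger than that of C1-C4, 0.14. C1-C4 has covered 15% of the way to its product bond order at the transition state, and C9-C6 has covered 60% of the way to its product bond order. The two forming bonds have made 38% of their change in bond order on average. The computed structure also has a synchronicity of 0.41 at the transition state. C9-C6 makes up 94% of the stretching of the two forming bonds in the imaginary mode. Within the ring of partner A, the saddle point has a bond order of 1.54 for C8-C7 at the transition state, a bond order of 1.30 for C1-C8 and a bond order of 1.22 for C7-C9. On partner B it has a bond order of 1.34 for C4-C6.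

Where on the path does the saddle point lie? The blind forecast that the transition state would be early holds: the saddle point is early.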